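`CC[N-:2]/[N+:1](C)=[N:7]/C.C1[CH:8]=[CH:3]1`

An ethyl group sits on the terminal nitrogen N2 of `CC[N-:2]/[N+:1](C)=[N:7]/C`, a methyl group sits on the central nitrogen N1, and another methyl group sits on the other terminal nitrogen N7. N1 carries a formal positive charge, N2 carries a formal negative charge, and a double bond joins N1 to N7. In the alkene, cyclopropene, `C1[CH:8]=[CH:3]1`, the carbons C8 and C3 each bear one hydrogen, and a methylene group bonded to both closes a three-membered ring. The product side is one neutral molecule, `CC[N:2]1[N:1](C)[N:7](C)[C@@H:8]2C[C@H:3]12`. The step drawn here, read from left to right, is a 1,3-dipolar cycloaddition of an azimine to an alkene. Two bonds are new in the product: N7-C8 forms between one end of the azimine and one alkene carbon, and N2-C3 forms between the other end and the other alkene carbon. The C8-C3 double bond drops to a single bond, and the N7-N1 double bond drops to a single bond. The product is bicyclic, with a five-membered ring of N2, N1, N7, C8 and C3 fused at C8-C3 to the three-membered carbon ring. Each nitrogen of the product has three single bonds, and C8 and C3 are stereocentres as drawn. One set of geometries, optimised at B3LYP-D3(BJ)/def2-SVP, serves both levels; all energies are electronic energies in the gas phase; reaction energies are differences between the separate, relaxed molecules of the two sides. The reaction energy of this step is -55.7 kcal/mol at B3LYP-D3(BJ)/def2-SVP, -48.2 kcal/mol at B3LYP-D3(BJ)/def2-TZVP; the shift is +7.5 kcal/mol. For this class (232 counted steps), the median shift is +10.0 kcal/mol, with eight of ten between +8.5 kcal/mol and +11.5 kcal/mol; this step is among those counted and lies under that span. For a further step of this class, the reaction energy at B3LYP-D3(BJ)/def2-TZVP is estimated as the one at B3LYP-D3(BJ)/def2-SVP plus 10.0 kcal/mol, allowing 1.5 kcal/mol (how far the span above reaches from its median); what the margin covers is the shift's spread among the counted steps, not the error of either level. On this step: -55.7 kcal/mol plus 10.0 kcal/mol gives -45.7 kcal/mol; the calculation at B3LYP-D3(BJ)/def2-TZVP has -48.2 kcal/mol, 2.5 kcal/mol away, outside the margin.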